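`C/[N:4]=[N+:2](\C)[N-:5]C(=O)C(F)(F)F.COC[C:8]#[CH:3]`

Let's start with what both reactions share. The three-nitrogen partner `C/[N:4]=[N+:2](\C)[N-:5]C(=O)C(F)(F)F` is identical in the two: N4 and N2 each carry a methyl group, N2 has the formal positive charge, N5 has the formal negative charge and bears the trifluoroacetyl group. Each alkyne ends in C3, a carbon that bears one hydrogen. In both reactions two bonds form, N4-C3 and N5-C8, and C3-C8 goes from a triple to a double bond while N4-N2 drops to a single bond. A five-membered ring results, with the chain N4, N2, N5 closed by C8 and C3.

One thing changes, and it sits on C8, an atom that gains a bond. In the methoxymethyl member, `[CH:3]#[C:8]COC`, C8 carries a methylene carbon and the oxygen stands one atom beyond it. In the ethoxy member, `[CH:3]#[C:8]OCC`, the oxygen stands on C8 itself. What does this swap do to the barrier, and what does it do to the bonds at the transition state?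

We need a common footing for the energies: what follows is electronic energy at ωB97M-V/def2-TZVP on geometries from B3LYP-D3(BJ)/def2-SVP in the gas phase wherever nothing else is named, with each barrier counted from the separated molecules. For the barrier itself, from the methoxymethyl member to the ethoxy member the barrier in electronic energy above the separated molecules at ωB97M-V/def2-TZVP//B3LYP-D3(BJ)/def2-SVP in the gas phase goes up by 1.5 kcal/mol, from 10.1 kcal/mol to 11.6 kcal/mol.

Now for the saddle points, where by bond order is meant the Wiberg bond order in the IAO basis, at B3LYP-D3(BJ)/def2-SVP. In the calculation, the transition state is early in both members. The group stands on C8. The bond to ask about now is N5-C8. How far has it come? We find that N5-C8 has covered 26% of the way to its product bond order at the transition state of the methoxymethyl member, and N5-C8 has covered 21% of the way to its product bond order at the transition state of the ethoxy member.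

At the other end of the alkyne, C3 carries a hydrogen in both reactions. What of N4-C3, and of the two forming bonds as a pair? Here the two members are about the same in the mean share of their change in bond order that the two forming bonds have made and the share of its change in bond order that N4-C3 has made, all at the transition state.

How evenly do the two new bonds change in each member? The synchronicity at the transition state of the methoxymethyl member, 0.88, is larger than that at the transition state of the ethoxy member, 0.76.

Where does each step end, once the ring has closed? The reaction energy in electronic energy between the separate, relaxed molecules of the two sides at ωB97M-V/def2-TZVP//B3LYP-D3(BJ)/def2-SVP in the gas phase for the ethoxy member, -65.2 kcal/mol, is lower than that for the methoxymethyl member, -63.3 kcal/mol.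

We close by going back to the two barriers, now at the level that supplied the geometries. The barrier in electronic energy above the separated molecules at B3LYP-D3(BJ)/def2-SVP in the gas phase for the methoxymethyl member, 3.5 kcal/mol, and that for the ethoxy member, 3.7 kcal/mol, are about the same.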